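Which groups sit on the reacting atoms? The dipole `CC[N-:4]/[N+:3](C)=[N:9]/C` is a chain of three nitrogens, with an ethyl group on N4, a methyl group on the middle atom N3 and a second methyl group on N9. The alkene `CO[CH:5]=[CH2:7]` has a methoxy group on C5, and C7 is a methylene end.

Which bonds can form? Each end of the dipole can meet each alkene carbon, and the two pairings give two sets of new bonds. In one set N9-C5 and N4-C7 form, and the methoxy carbon ends up joined to the methyl-bearing N9: `CC[N-:4]/[N+:3](C)=[N:9]/C.CO[CH:5]=[CH2:7]>>CC[N:4]1[N:3](C)[N:9](C)[C@@H:5](OC)[CH2:7]1`. In the other set N9-C7 and N4-C5 form, and the methoxy carbon ends up joined to the ethyl-bearing N4: `CC[N-:4]/[N+:3](C)=[N:9]/C.CO[CH:5]=[CH2:7]>>CC[N:4]1[N:3](C)[N:9](C)[CH2:7][C@@H:5]1OC`. Either way the product is a ring of five atoms, three nitrogens and two carbons. N9-N3 drops to a single bond, and C5-C7 drops to a single bond in the same step.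

How many paths does that make? Two paths run through each set of bonds, and they go by different names. Path 4 is exo and path 3 is endo, each forming N9-C5 and N4-C7. Path 1 is endo and path 2 is exo, each forming N9-C7 and N4-C5.

What might one expect from the structures? The forecaster reasoned that N4 was the nucleophilic end of the dipole and N9 the electrophilic end. It thought that C7 was the nucleophilic end of the alkene and C5 the electrophilic end. It expected that N4 would bond to C5 and that N9 would bond to C7. The forecaster judged that paths 3 and 4 mismatched these ends and that they should lie clearly higher. Lone-pair repulsion around the methoxy oxygen should place exo below endo within each pair. The forecaster expected that the barriers would rise through path 2, path 1, path 4 and path 3.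

Unless the sentence names something else, read every energy as electronic energy at ωB97M-V/def2-TZVP on geometries from B3LYP-D3(BJ)/def2-SVP in the gas phase and every barrier as measured from the separated molecules. The blind forecast that the barriers would rise in the order path 2, path 1, path 4 and path 3 does not hold: in rising order of the barrier in electronic energy above the separated molecules at ωB97M-V/def2-TZVP//B3LYP-D3(BJ)/def2-SVP in the gas phase: path 1, 19.9 kcal/mol; path 4, 21.3 kcal/mol; path 3, 22.7 kcal/mol, and path 2, 23.6 kcal/mol, about the same.

How do the two paths of different regiochemistry and different name compare directly? Between path 4 and path 1, the barrier in electronic energy above the separated molecules at ωB97M-V/def2-TZVP//B3LYP-D3(BJ)/def2-SVP in the gas phase of path 1 lies 1.4 kcal/mol below that of path 4, and path 1 is favoured over path 4, of the paths computed. Across all four, the calculation finds a range of 3.7 kcal/mol between the lowest and the highest value of the barrier in electronic energy above the separated molecules at ωB97M-V/def2-TZVP//B3LYP-D3(BJ)/def2-SVP in the gas phase in the series.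

What do the transition states look like? The bond orders are of Wiberg's kind, in the IAO basis and the charges are IAO charges, at B3LYP-D3(BJ)/def2-SVP. The transition state is central in all four paths.

How far have the new bonds come on each path? On average the two forming bonds stand at 40% of their change in bond order at the transition state of path 4, with a synchronicity of 0.92 at the transition state of path 4. On average the two forming bonds stand at 40% of their change in bond order at the transition state of path 3, with a synchronicity of 0.92 at the transition state of path 3. Now the paths that form N9-C7 and N4-C5. On average the two forming bonds stand at 40% of their change in bond order at the transition state of path 1, and N9-C7 and N4-C5 are about equally far along at the transition state of path 1. That structure has a synchronicity of 0.94 at the transition state of path 1. On average the two forming bonds stand at 42% of their change in bond order at the transition state of path 2, with a synchronicity of 0.90 at the transition state of path 2.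

Where does charge sit on the two ends of the dipole at these structures? In rising order of the charge on N9 at the transition state: path 4, -0.30 e; path 3, -0.27 e; path 1, -0.23 e, and path 2, -0.23 e, about the same. The other end gives a second row: in rising order of the charge on N4 at the transition state: path 2, -0.30 e, and path 1, -0.29 e, about the same; path 3, -0.24 e, and path 4, -0.23 e, about the same.

Does the charge on N9 go along with the barrier?

Among the four paths, in two of the four pairs that differ in both, the lower barrier in electronic energy above the separated molecules at ωB97M-V/def2-TZVP//B3LYP-D3(BJ)/def2-SVP in the gas phase goes with the more negative charge on N9 at the transition state, in the other two with the less negative: the two do not go one way together; in one further pair the barrier differs though that charge does not.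

Does the charge on N4 go along with the barrier?

Among the four paths, in two of the three pairs that differ in both, the lower barrier in electronic energy above the separated molecules at ωB97M-V/def2-TZVP//B3LYP-D3(BJ)/def2-SVP in the gas phase goes with the more negative charge on N4 at the transition state, in the other one with the less negative: the two do not go one way together; in two further pairs the barrier differs though that charge does not.

The alkene carbons carry charges as well. Path 4 shows a charge of 0.07 e on C5 at the transition state of path 4 and a charge of -0.31 e on C7. Path 3 shows a charge of 0.05 e on C5 at the transition state of path 3 and a charge of -0.31 e on C7. Path 1 shows a charge of -0.30 e on C7 at the transition state of path 1 and a charge of 0.06 e on C5. Path 2 shows a charge of -0.28 e on C7 at the transition state of path 2 and a charge of 0.03 e on C5.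

Now the reaction energies. In rising order of the reaction energy in electronic energy between the separate, relaxed molecules of the two sides at ωB97M-V/def2-TZVP//B3LYP-D3(BJ)/def2-SVP in the gas phase: path 1, -36.6 kcal/mol, and path 2, -36.6 kcal/mol, about the same; path 4, -33.1 kcal/mol, and path 3, -32.5 kcal/mol, about the same.

Does the reaction energy go along with the barrier?

Among the four paths, in two of the three pairs that differ in both, the lower barrier in electronic energy above the separated molecules at ωB97M-V/def2-TZVP//B3LYP-D3(BJ)/def2-SVP in the gas phase goes with the lower reaction energy between the separate, relaxed molecules of the two sides, in the other one with the higher: the two do not go one way together; in two further pairs the barrier differs though the reaction energy does not.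

One further set of barrier values remains. Here the calculation gives a barrier on path 4 of 16.3 kcal/mol in electronic energy above the separated molecules at B3LYP-D3(BJ)/def2-SVP in the gas phase and a barrier on path 3 of 17.5 kcal/mol in electronic energy above the separated molecules at B3LYP-D3(BJ)/def2-SVP in the gas phase. Beside these stand a barrier on path 1 of 14.4 kcal/mol in electronic energy above the separated molecules at B3LYP-D3(BJ)/def2-SVP in the gas phase and a barrier on path 2 of 17.7 kcal/mol in electronic energy above the separated molecules at B3LYP-D3(BJ)/def2-SVP in the gas phase.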